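`Cl[C:7]#[N+:3][O-:2].FC(F)(F)Oc1cccc([CH:4]=[O:9])c1`

Start with the ring of five reacting atoms, C7, N3, O2, C4 and O9, and find them in the step as drawn: `Cl[C:7]#[N+:3][O-:2].FC(F)(F)Oc1cccc([CH:4]=[O:9])c1>>FC(F)(F)Oc1cccc([C@H:4]2[O:2][N:3]=[C:7](Cl)[O:9]2)c1`. The step drawn here, read from left to right, is a 1,3-dipolar cycloaddition of a nitrile oxide to a carbonyl group. Read the left side with me. C7 carries the chlorine and is drawn with a triple bond to N3, and N3 carries O2. On the other partner, C4 is the aldehyde carbon, joined to O9 by a double bond and attached to a benzene ring that bears the trifluoromethoxy group. What must happen to reach the right side? Two bonds form: C7-O9 is one new bond and O2-C4 is the other. O9-C4 drops to a single bond, and C7-N3 drops from a triple to a double bond. The product holds a five-membered ring, with the chlorine still on its carbon.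

So how high is the barrier of this step? And when you say "the barrier", which of several correct numbers do you mean? Let us fix a reference. Here the level is ωB97M-V/def2-TZVP//B3LYP-D3(BJ)/def2-SVP in the gas phase, energies are told in electronic energy and a barrier is measured from the complex of the two partners, save where something else is named. For this saddle point, the calculation finds a 15.2 kcal/mol barrier above the complex of the two partners, in electronic energy at ωB97M-V/def2-TZVP//B3LYP-D3(BJ)/def2-SVP in the gas phase.

Now walk through the kinds of energy, one at a time. What about zero-point energy? The same saddle point carries a 15.2 kcal/mol barrier above the complex of the two partners, in electronic energy with zero-point energy at ωB97M-V/def2-TZVP//B3LYP-D3(BJ)/def2-SVP in the gas phase. Next, enthalpy: here you have a 14.1 kcal/mol barrier above the complex of the two partners, in enthalpy at ωB97M-V/def2-TZVP//B3LYP-D3(BJ)/def2-SVP in the gas phase. The geometry's own level offers the same comparison. At B3LYP-D3(BJ)/def2-SVP in the gas phase, enthalpy in place of electronic energy lowers the barrier, counted from the complex of the two partners, by 1.1 kcal/mol. The free energy of activation is the Gibbs energy of the saddle point minus that of the starting minimum, the quantity that enters the rate of a step. For our step you get a 16.6 kcal/mol barrier above the complex of the two partners, in free energy (harmonic, 1 atm) at ωB97M-V/def2-TZVP//B3LYP-D3(BJ)/def2-SVP in the gas phase. At B3LYP-D3(BJ)/def2-SVP in the gas phase, free energy (harmonic, 1 atm) in place of electronic energy raises the barrier, counted from the complex of the two partners, by 1.4 kcal/mol. Now swap the treatment of the low modes, and the saddle point stands at a 16.3 kcal/mol barrier above the complex of the two partners, in free energy (low modes after Grimme, 1 atm) at ωB97M-V/def2-TZVP//B3LYP-D3(BJ)/def2-SVP in the gas phase. Last comes the standard state: you find a 16.6 kcal/mol barrier above the complex of the two partners, in free energy (harmonic, 1 M) at ωB97M-V/def2-TZVP//B3LYP-D3(BJ)/def2-SVP in the gas phase, and alongside it a 16.3 kcal/mol barrier above the complex of the two partners, in free energy (low modes after Grimme, 1 M) at ωB97M-V/def2-TZVP//B3LYP-D3(BJ)/def2-SVP in the gas phase.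

Hold the structures still and swap the method. What does each level give? On the geometries optimised at B3LYP-D3(BJ)/def2-SVP, the saddle point's and those of the minima on both sides, the barrier in electronic energy above the complex of the two partners in the gas phase comes to 14.8 kcal/mol at B3LYP-D3(BJ)/def2-SVP, 12.4 kcal/mol at B3LYP/6-31G(d), 17.7 kcal/mol at M06-2X/6-311+G(d,p) and 15.2 kcal/mol at ωB97M-V/def2-TZVP. Count from the level that made the geometries. Going from B3LYP-D3(BJ)/def2-SVP to B3LYP/6-31G(d)//B3LYP-D3(BJ)/def2-SVP, in electronic energy in the gas phase, lowers the barrier, counted from the complex of the two partners, by 2.4 kcal/mol. The other direction? Going from B3LYP-D3(BJ)/def2-SVP to M06-2X/6-311+G(d,p)//B3LYP-D3(BJ)/def2-SVP, in electronic energy in the gas phase, raises the barrier, counted from the complex of the two partners, by 2.9 kcal/mol.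

Where does the step lead? The path ends with a reaction energy of -38.6 kcal/mol between the minima at the two ends of the path, in electronic energy at ωB97M-V/def2-TZVP//B3LYP-D3(BJ)/def2-SVP in the gas phase. The geometries' method shows a reaction energy of -27.0 kcal/mol between the minima at the two ends of the path, in electronic energy at B3LYP-D3(BJ)/def2-SVP in the gas phase.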